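`FC(F)(F)[C:4]#[N+:2][O-:9].C[C:1](C)=[CH:8]Cl`

The reacting atoms C4, N2, O9, C1 and C8 form a ring of five atoms at the transition state. Three of them come from `FC(F)(F)[C:4]#[N+:2][O-:9]`, where C4 carries the trifluoromethyl group, N2 bears a formal positive charge and O9 a formal negative one. The other two come from `C[C:1](C)=[CH:8]Cl`, where C1 holds two methyl groups and C8 holds a hydrogen and the chlorine.

What has to change to reach `C[C:1]1(C)[O:9][N:2]=[C:4](C(F)(F)F)[C@H:8]1Cl`? Two bonds form: C4-C8 is a new bond between carbon atoms, and O9-C1 is a new bond from the oxygen to the carbon with the two methyl groups. Inside the partners, C4-N2 is drawn triple in the reactant and double in the product, and C8-C1 drops to a single bond. The product is a five-membered ring in which C8 has become a stereocentre bearing chlorine.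

Three things are open. Where on the path does the transition state lie? How high is it? And at which points of the path does each of the two new bonds reach the middle of its change?

Some conventions are needed ahead of any value. For what the bonds are worth, the charges are IAO charges and the bond orders are of Wiberg's kind, in the IAO basis. For the energies, what follows is electronic energy at B3LYP-D3(BJ)/def2-SVP in the gas phase wherever nothing else is named, with each barrier counted from the complex of the two partners.

Where is the top of the path, and where do the four atoms of the two new bonds stand there? In the computed path, at 26% of the stretch of the path in which the bonds change the electronic energy at B3LYP-D3(BJ)/def2-SVP in the gas phase is 15.3 kcal/mol above the complex of the two partners, with C4-C8 at 2.19 Å (bond order 0.29), O9-C1 at 2.48 Å (0.17). As for its place among the bond changes, judged by how far the bond changes have come, the transition state is early.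

How high is the climb? The path's own value is a 15.3 kcal/mol barrier in electronic energy above the complex of the two partners at B3LYP-D3(BJ)/def2-SVP in the gas phase. A single-point energy on the same geometries yields an 18.3 kcal/mol barrier in electronic energy above the complex of the two partners at ωB97M-V/def2-TZVP//B3LYP-D3(BJ)/def2-SVP in the gas phase.

Is there any resting place between the saddle point and the ring? According to the calculation, the path has a single stage.

The next thing to look at is each new bond by itself, on its way from contact to bond. For the bond between the carbon atoms, C4-C8 reaches half of its change at 38% of the stretch of the path in which the bonds change. For the bond from the oxygen, O9-C1 reaches half of its change at 54% of that stretch.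

What remains is the product end, where the ring is to be inspected at its two new edges and the energy read against the starting complex: at 99% of the stretch of the path in which the bonds change the electronic energy at B3LYP-D3(BJ)/def2-SVP in the gas phase is 35.5 kcal/mol below the complex of the two partners, with C4-C8 at 1.52 Å (bond order 0.99), O9-C1 at 1.63 Å (0.79).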